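Which groups sit on the reacting atoms of `[CH:9]#[N+:4][NH-:1].CCC/[CH:3]=[CH:7]/C>>CCC[C@H:3]1[NH:1][N:4]=[CH:9][C@@H:7]1C`? C9 carries one hydrogen and a triple bond to N4. N4 bears the formal positive charge and a single bond to N1, and N1 carries one hydrogen and the formal negative charge. In the alkene, C3 bears a propyl group, C7 bears a methyl group, and a double bond joins the two.

Which bonds must change? C9-C7 forms and N1-C3 forms, so the carbon with the propyl group ends up on nitrogen and the carbon with the methyl group ends up on C9. C7-C3 drops to a single bond, and C9-N4, drawn triple on the left, is drawn double on the right. The product is a five-membered ring of C3, N1, N4, C9 and C7, with the propyl and methyl groups on neighbouring ring carbons. The step drawn here, read from left to right, is a 1,3-dipolar cycloaddition of a nitrile imine to an alkene.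

Where does the geometry come from? The saddle point and the minima on both sides were optimised at B3LYP-D3(BJ)/def2-SVP, and at the saddle point the reacting atoms form a ring of five atoms. Every other level in this text is a single point on those geometries. Here the level is B3LYP-D3(BJ)/def2-SVP in the gas phase, energies are told in electronic energy and a barrier is measured from the separated molecules, save where something else is named.

What does each of the other levels do to the barrier of this step? With the basis set as the one change, going from B3LYP-D3(BJ)/def2-SVP to B3LYP-D3(BJ)/def2-TZVP//B3LYP-D3(BJ)/def2-SVP, in electronic energy in the gas phase, raises the barrier, counted from the separated molecules, by 2.0 kcal/mol. The next level brings a different functional and a different basis set, and going from B3LYP-D3(BJ)/def2-SVP to M06-2X/6-31G(d)//B3LYP-D3(BJ)/def2-SVP, in electronic energy in the gas phase, raises the barrier, counted from the separated molecules, by 1.5 kcal/mol. That same functional with another basis set comes next, and going from B3LYP-D3(BJ)/def2-SVP to M06-2X/def2-TZVP//B3LYP-D3(BJ)/def2-SVP, in electronic energy in the gas phase, raises the barrier, counted from the separated molecules, by 4.6 kcal/mol. The last level keeps the basis set of the geometry and takes another functional, and going from B3LYP-D3(BJ)/def2-SVP to PBE0-D3(BJ)/def2-SVP//B3LYP-D3(BJ)/def2-SVP, in electronic energy in the gas phase, moves the barrier, counted from the separated molecules, by 0.3 kcal/mol: the two values count as about the same.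

How high does the barrier stand at each level? The barrier in electronic energy above the separated molecules in the gas phase, always with the saddle point and the minima on both sides as optimised at B3LYP-D3(BJ)/def2-SVP, comes to 6.5 kcal/mol at B3LYP-D3(BJ)/def2-SVP, 8.5 kcal/mol at B3LYP-D3(BJ)/def2-TZVP, 8.0 kcal/mol at M06-2X/6-31G(d), 11.1 kcal/mol at M06-2X/def2-TZVP and 6.2 kcal/mol at PBE0-D3(BJ)/def2-SVP.

What is the reaction energy at each level, taken in the same order? From the geometry's own level the calculation has a reaction energy of -62.7 kcal/mol at B3LYP-D3(BJ)/def2-SVP in the gas phase, in electronic energy, between the separate, relaxed molecules of the two sides. The level with the basis set changed brings a reaction energy of -56.8 kcal/mol at B3LYP-D3(BJ)/def2-TZVP//B3LYP-D3(BJ)/def2-SVP in the gas phase, in electronic energy, between the separate, relaxed molecules of the two sides. The next level brings a reaction energy of -71.9 kcal/mol at M06-2X/6-31G(d)//B3LYP-D3(BJ)/def2-SVP in the gas phase, in electronic energy, between the separate, relaxed molecules of the two sides. The level after it brings a reaction energy of -64.8 kcal/mol at M06-2X/def2-TZVP//B3LYP-D3(BJ)/def2-SVP in the gas phase, in electronic energy, between the separate, relaxed molecules of the two sides. The last level brings a reaction energy of -71.6 kcal/mol at PBE0-D3(BJ)/def2-SVP//B3LYP-D3(BJ)/def2-SVP in the gas phase, in electronic energy, between the separate, relaxed molecules of the two sides.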